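`CC[C:9](=[CH2:4])[CH:7]=[O:8].C1C[CH:3]=[CH:1]O1>>CC[C:9]1=[CH:7][O:8][C@@H:3]2CCO[C@@H:1]2[CH2:4]1`

`Br[C:9](=[CH2:4])[CH:7]=[O:8].C1C[CH:3]=[CH:1]O1>>Br[C:9]1=[CH:7][O:8][C@H:3]2CCO[C@H:1]2[CH2:4]1`

Each of the two reactions drawn here, read from left to right, is a hetero-Diels-Alder reaction of a heterodiene with an alkene.

In both the ethyl member and the bromo member, the alkene is the same molecule: a five-membered ring of four carbons and one oxygen that contains the double bond C1-C3. C1 is bonded to the ring oxygen, and C3 to a ring methylene. The heterodiene of each member is an unsaturated aldehyde built from the four atoms C4, C9, C7 and O8, with the double bonds C4-C9 and C7-O8; C4 is a terminal methylene and C7 the aldehyde carbon. Two bonds form: C4-C1 and O8-C3. C1-C3, C4-C9 and C7-O8 each drop to a single bond, and C9-C7 rises to a double bond. The one group that is changed stands on C9: an ethyl group in the ethyl member, a bromine atom in the bromo member. C9 is an inner carbon of the heterodiene; it belongs to neither new bond and is directly bonded to C4, one end of the new bond C4-C1. Each product holds a new six-membered ring of C4, C9, C7, O8, C3 and C1, with the changed group on its double bond C9-C7. This ring shares C1 and C3 with the five-membered ring of the alkene.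

No lower barrier is named where the two lie within 1.0 kcal/mol; either member's barrier starts from the separated molecules; all barriers here are electronic energies in the gas phase; each structure is the one optimised at B3LYP-D3(BJ)/def2-SVP, whatever the level of its energy.

For the ethyl member the barrier at B3LYP-D3(BJ)/def2-SVP is 20.9 kcal/mol, for the bromo member it is 16.5 kcal/mol; between the two lies a gap of 4.4 kcal/mol, the bromo member being the lower.

At B3LYP-D3(BJ)/def2-TZVP the barrier is 24.9 kcal/mol for the ethyl member and 20.5 kcal/mol for the bromo member: the bromo member has the lower one, by 4.4 kcal/mol.

Going from B3LYP-D3(BJ)/def2-SVP to B3LYP-D3(BJ)/def2-TZVP, the barrier of the ethyl member moves by +4.0 kcal/mol, that of the bromo member by +4.0 kcal/mol: taken as the bromo member's barrier less the ethyl member's, the gap is -4.4 kcal/mol before the change and after, no move to the tenth.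

Across 110 counted pairs of 138 reactions in this class, a single barrier moves by a median of 3.7 kcal/mol, the gap of a pair by a median of 0.3 kcal/mol, signs left aside; eight of ten gaps keep within 0.6 kcal/mol; where the gap is called at B3LYP-D3(BJ)/def2-SVP, in 65 pairs, the order holds at B3LYP-D3(BJ)/def2-TZVP in 63, turns in none and is too close to call in 2; the count holds this pair too.

With a further pair of the class in view, take the gap at B3LYP-D3(BJ)/def2-SVP as the estimate of the gap at B3LYP-D3(BJ)/def2-TZVP, usually to within 0.6 kcal/mol; the barriers themselves move at least twice as far: 3.7 kcal/mol in the median against 0.3 kcal/mol; these numbers are on the change of level alone, not on how true either level is.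

With 0.0 kcal/mol, the move of this pair's gap lies within the 0.6 kcal/mol that eight of ten keep; the bromo member has the lower barrier at B3LYP-D3(BJ)/def2-SVP and at B3LYP-D3(BJ)/def2-TZVP alike: the order holds.

How often such an estimate holds was counted on some computed cases of the class; for further cases it may hold less often.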